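In `C[C@@H:8](O)[C@H:5](O)[C@@H:2](C)[O:6]O>>C[C@@H:8](O)[C@@H:2](C)[C@H:5](O)[O:6]O` the chain carbon C8 carries a methyl group and a hydroxyl group, its neighbour C5 carries a hydroxyl group, and the next carbon, C2, carries a methyl group and a hydroperoxy group, attached through O6.

The steps of one class all share one pattern of changing bonds between the same elements; in this step a carbon-carbon bond forms, a carbon-oxygen bond forms, a carbon-carbon bond breaks and a carbon-oxygen bond breaks; the members are steps that start from one molecule, taken from two public data sets and computed anew. The sorting looks at the changing bonds and at which of them share an atom, at nothing beyond in the molecule; the members hold up to 10 non-hydrogen atoms.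

The reactant is an open chain of five carbons with C5 at its centre, and each of C8, C5 and C2 bears one hydrogen. O6 is the oxygen of the hydroperoxy group that is bonded to carbon, and the hydrogen of that group sits on its outer oxygen. The reacting atoms are bonded in the sequence C8, C5, C2, O6. C5-C8 breaks and C2-O6 breaks, the two end bonds of that sequence. C2-C8 forms across C5, and C5-O6 forms across C2. At the saddle point C2, C5, C8 and O6 make up a ring of four atoms. The product is a four-carbon chain with a methyl branch: C2 is the branching carbon, bonded to C8 through the new bond and bearing the branch methyl group, and C5 is the chain end, where a hydroxyl group and the hydroperoxy group now share one carbon.

Both barriers count from the minimum at the reactant end of the path, at B3LYP-D3(BJ)/def2-SVP, with geometries and harmonic frequencies of that level, as an ideal gas at 298.15 K and 1 atm; in this class one molecule passes through the saddle point. Three terms lead from the electronic barrier to the free energy of activation: zero-point energy, thermal enthalpy, and minus the temperature times the entropy, each as a change. The electronic barrier of this step, 80.1 kcal/mol, becomes 74.9 kcal/mol in free energy: the correction amounts to -5.2 kcal/mol. A lone molecule gives up neither its translation nor much of its rotation on the way up, so the entropy term stays small: -0.8 kcal/mol. Four in five of 92 counted steps of the class show a correction from -6.5 kcal/mol to -2.4 kcal/mol, median -4.9 kcal/mol; this step's correction lies inside that range. An estimate for a further step of the class: its electronic barrier with 4.9 kcal/mol taken off, give or take 2.5 kcal/mol; at least four counted steps in five bear that out. What the median correction gives here, 75.2 kcal/mol, misses the computed 74.9 kcal/mol by 0.3 kcal/mol: inside the margin.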